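In the reaction `CCOC(=O)/[CH:2]=[CH:4]/c1cc(=O)c(O)co1.C1[CH:1]=[CH:3][CH:7]=[CH:5]1.FC(F)(F)c1cc(NC(=S)Nc2cc(C(F)(F)F)cc(C(F)(F)F)c2)cc(C(F)(F)F)c1>>CCOC(=O)[C@H:2]1[C@H:4](c2cc(=O)c(O)co2)[C@@H:1]2C[C@H:5]1[CH:7]=[CH:3]2.FC(F)(F)c1cc(NC(=S)Nc2cc(C(F)(F)F)cc(C(F)(F)F)c2)cc(C(F)(F)F)c1`, which of the two new bonds is the shorter at the saddle point, and what does the step cost?

The reaction is a Diels-Alder reaction of an unsaturated carbonyl compound with a thiourea beside it.

The answer begins with the structures. The substrate has one carbon-carbon double bond outside its ring, C2-C4. C2 carries the ethyl ester group and C4 carries the ring. That ring has six members, one of them oxygen, and bears a ring carbonyl group and a hydroxy group. In the cyclopentadiene, C1-C3 and C7-C5 are the double bonds as drawn, C3-C7 is the single bond between them, and a methylene group joins C1 to C5. The diaryl thiourea stands on both sides of the arrow in the same form, and each of its aryl rings carries two trifluoromethyl groups.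

Comparing the two sides of the arrow, C4-C1 forms and C2-C5 forms. C2-C4 becomes a single bond, C1-C3 falls to a single bond, C7-C5 becomes a single bond, and C3-C7 turns into a double bond. In the product C2 and C4 remain bonded to each other, and each carries a new bond into the former cyclopentadiene.

Two questions arise from this drawing. C4 bears the ring and C2 the ester group, so the two new bonds differ at their substrate ends: how long is each at the transition state? And what do C2-C4, C1-C3, C3-C7 and C7-C5 look like there? The source of coordinates and energies is OrbMol v2 (a neural network potential). The potential stands in for ωB97M-V/def2-TZVPD. Energies and geometries both include a correction from a small network taught on related steps at the potential's target DFT level.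

C2-C5 at the transition state, 2.28 Å, is longer than C4-C1, 2.14 Å. The product has a C4-C1 distance of 1.57 Å in the path's last minimum and C2-C5 at 1.56 Å at the end of the path.

GFN2-xTB gave the bond orders, of Wiberg's kind. The two forming bonds show C4-C1 with a bond order of 0.34 in the transition state and C2-C5 with a bond order of 0.27. The double bond of the substrate appears as C2-C4 with a bond order of 1.42. In the cyclopentadiene part the computation shows C1-C3 with a bond order of 1.44, C3-C7 with a bond order of 1.41 and C7-C5 with a bond order of 1.47.

What remains is the cost of the step.

The zero is the starting minimum, in gas-phase electronic energy; in that minimum the molecules form a single complex.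

For this step the computation finds a 15.0 kcal/mol barrier. And where does the step finish? The balance of the step is a -26.5 kcal/mol reaction energy, between the minima at either end, with the products still together as one complex. The barrier counts from a single conformer and arrangement of the partners, and a lower one may exist. The drawing leaves out a hydrogen bond from a hydrogen on nitrogen of the diaryl thiourea to a carbonyl oxygen (two bonds from C2), present at all three points.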